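A: Seeing `C(=O)(NCC(CO)(C)C)c1n(c2c(c1)cc(cc2)C#N)Cc1[c:8](OC)[cH:7][cH:2]c(OC(F)(F)F)c1.F[C:4](F)F>>C(F)(F)(F)OC1=[CH:2][C@H:7]([C:4](F)(F)F)[C:8](C(Cn2c3c(cc2C(=O)NCC(C)(C)CO)cc(cc3)C#N)=C1)OC`, the forecaster reasoned that the electrophilic trifluoromethyl radical should attack C7 and give a cyclohexadienyl radical.

B: In kind, the step is an attack of a small carbon radical on a carbon of a six-membered aromatic ring.

B: As drawn, C7 carries a hydrogen and stands between C2 and C8, and the methoxy group sits on C8. C7-C4 forms and no bond breaks. In the product C7 bears both the hydrogen and the trifluoromethyl group. What did the forecaster make of the substituents?

A: The forecaster reasoned that the methoxy group should be the main influence. It thought the group should favour the polar interaction with the incoming radical. It also expected the group to stabilise the spin developing on C8. It expected the trifluoromethoxy group to offset this activation slightly. It judged that the indolylmethyl substituent should add little hindrance at C7.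

B: And the barrier?

A: The forecaster argued that an activated ring should lower the barrier, and it expected long-range attraction to reduce the value further. It expected a positive barrier.

B: What shape did it picture for the transition state?

A: The forecaster reasoned that the strong new carbon-carbon bond should offset the cost to the ring. It expected an early transition state. It expected the forming bond to stay well beyond a normal single bond.

B: How high does the step stand, then?

A: Counting starts at the separate molecules, with gas-phase electronic energy. The energies and coordinates were taken from a neural network potential, OrbMol v2. The step has a barrier of 2.8 kcal/mol, and the blind forecast of 2.5 kcal/mol for the barrier lies 0.3 kcal/mol under the calculated value. A single starting conformer stands behind the barrier.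

B: And the energy of the step as a whole?

A: The calculation gives a reaction energy that comes to -22.8 kcal/mol between the separated, relaxed molecules of both sides.

B: Now the geometry. What about the ring bonds around the attacked carbon?

A: The optimised structures show C8-C7 measuring 1.39 Å in the path's first minimum and a C7-C2 distance of 1.39 Å at the reactant end.

B: And once the new bond stands?

A: Then come a C8-C7 distance of 1.51 Å at the product end and a C7-C2 distance of 1.50 Å at the product end of the path, beside C7-C4 at 1.54 Å at the end of the path.

B: And the saddle point itself?

A: There the ring shows C8-C7 at 1.42 Å at the saddle point and a C7-C2 distance of 1.42 Å in the transition state. The new bond comes in with a C7-C4 length of 2.16 Å at the saddle point, and the forecast of 2.32 Å for C7-C4 is 0.16 Å longer than the calculated value. The potential approximates ωB97M-V/def2-TZVPD. To match DFT on like steps, the energy of the separated reactants was raised by four tenths of a kcal/mol.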